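Let's start with what is drawn on the board, an aryl azide and a terminal alkyne: `Clc1cccc([N:5]=[N+:6]=[N-:8])c1.c1coc([C:9]#[CH:2])c1>>Clc1cccc(-[n:5]2[n:6][n:8][cH:2][c:9]2-c2ccco2)c1`. On the azide, N5 carries the benzene ring with its chlorine, while N6 and N8 carry no further group. As drawn, N6 bears the formal plus charge and N8 the formal minus charge. On the alkyne, C9 carries the furan ring, and C2 carries its hydrogen.

The step drawn here, read from left to right, is a 1,3-dipolar cycloaddition of an azide to an alkyne.

Two bonds form, N5-C9 and N8-C2, and they close a five-membered ring of N5, N6, N8, C2 and C9. In the drawn product, the benzene ring on N5 and the furan ring on C9 stand on neighbouring ring atoms.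

The saddle point and the minima on both sides are optimised at B3LYP-D3(BJ)/def2-SVP. Every other level on our board is a single point on those structures. We have two open questions. How high is the barrier at the level of the optimisation? And how far does the number differ from level to level?

For the energies that we now need, unless something else is named, barriers are counted from the separated molecules and given in electronic energy, in the gas phase, at B3LYP-D3(BJ)/def2-SVP. For this step, the calculation finds a barrier that comes to 11.7 kcal/mol above the separated molecules, in electronic energy at B3LYP-D3(BJ)/def2-SVP in the gas phase. Across the whole step, we have a reaction energy of -70.3 kcal/mol between the separate, relaxed molecules of the two sides, in electronic energy at B3LYP-D3(BJ)/def2-SVP in the gas phase.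

We begin by keeping the functional and changing the basis set. What barrier comes out on the same structures? Here we have a barrier that comes to 15.5 kcal/mol above the separated molecules, in electronic energy at B3LYP-D3(BJ)/def2-TZVP//B3LYP-D3(BJ)/def2-SVP in the gas phase. For the two ends of the step, we write down a reaction energy of -62.9 kcal/mol between the separate, relaxed molecules of the two sides, in electronic energy at B3LYP-D3(BJ)/def2-TZVP//B3LYP-D3(BJ)/def2-SVP in the gas phase. With B3LYP-D3(BJ)/def2-SVP as the reference, B3LYP-D3(BJ)/def2-TZVP//B3LYP-D3(BJ)/def2-SVP gives a barrier, counted from the separated molecules, that is 3.8 kcal/mol higher, in electronic energy in the gas phase.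

Now we go back to the original basis set and change the functional. What do we write down this time? The step now has a barrier that comes to 11.9 kcal/mol above the separated molecules, in electronic energy at PBE0-D3(BJ)/def2-SVP//B3LYP-D3(BJ)/def2-SVP in the gas phase. Its two ends are separated by a reaction energy of -79.2 kcal/mol between the separate, relaxed molecules of the two sides, in electronic energy at PBE0-D3(BJ)/def2-SVP//B3LYP-D3(BJ)/def2-SVP in the gas phase. With B3LYP-D3(BJ)/def2-SVP as the reference, PBE0-D3(BJ)/def2-SVP//B3LYP-D3(BJ)/def2-SVP moves the barrier, counted from the separated molecules, by no more than 0.2 kcal/mol, in electronic energy in the gas phase: the two values count as about the same.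

One level remains, and it differs from the original in both functional and basis set. What does it give on these structures? On the board goes a barrier that comes to 18.2 kcal/mol above the separated molecules, in electronic energy at M06-2X/6-311+G(d,p)//B3LYP-D3(BJ)/def2-SVP in the gas phase. Beside it we place a reaction energy of -70.1 kcal/mol between the separate, relaxed molecules of the two sides, in electronic energy at M06-2X/6-311+G(d,p)//B3LYP-D3(BJ)/def2-SVP in the gas phase. With B3LYP-D3(BJ)/def2-SVP as the reference, M06-2X/6-311+G(d,p)//B3LYP-D3(BJ)/def2-SVP gives a barrier, counted from the separated molecules, that is 6.5 kcal/mol higher, in electronic energy in the gas phase.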